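I start with the ring of five atoms in which the bonds change. I draw one member in full, the benzyl one: `[CH2:3]=[N+:6]=[N-:8].CN(Cc1ccccc1)[C:4]#[N:7]>>CN(Cc1ccccc1)[C:4]1=[N:7][N:8]=[N:6][CH2:3]1`. Three atoms of the ring come from `[CH2:3]=[N+:6]=[N-:8]`: C3, N6 and N8. Two come from the cyano group of the other molecule, `CN([C:4]#[N:7])Cc1ccccc1`: C4 and N7.

I walk round the product ring. C3 is bonded to C4, C4 to N7, N7 to N8, N8 to N6, and N6 back to C3. Two bonds must form: C3-C4 and N8-N7. Nothing breaks outright. C3-N6 drops to a single bond. C4-N7 is drawn triple on the left and double on the right. That much is common to all four members, and the partner `C=[N+]=[N-]` is the same in each.

What varies? One group. It sits on the nitrogen attached to C4, beside a methyl group that all four carry. It stands outside the ring, and no ring atom changes from member to member.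

Now I read the groups off the drawings. In the isopropyl member, `CC(C)N(C)C#N`, that nitrogen bears a carbon with two methyl groups. In the phenyl member, `CN(C#N)c1ccccc1`, it bears a carbon of the phenyl ring directly. In the ethyl member, `CCN(C)C#N`, it bears a methylene with one methyl group. The benzyl member has a methylene there too, and that methylene carries the phenyl ring.

I sort them as drawn. Ethyl and benzyl go together: a methylene on the nitrogen. Isopropyl stands alone with its branched carbon. Phenyl stands alone with its ring bonded straight to the nitrogen.

Three questions are open. How high is each barrier? Which other quantity moves along with it? How long are the two forming bonds at the transition state?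

Energies come in here. Unless something else is named, an energy here is an electronic energy at ωB97M-V/def2-TZVP on geometries from B3LYP-D3(BJ)/def2-SVP in the gas phase, and a barrier is counted from the separated molecules.

I take the benzyl and isopropyl members side by side, and the barrier in electronic energy above the separated molecules at ωB97M-V/def2-TZVP//B3LYP-D3(BJ)/def2-SVP in the gas phase for the isopropyl member, 22.1 kcal/mol, is higher than that for the benzyl member, 20.6 kcal/mol. Next I set the phenyl member beside the ethyl one, and the barrier in electronic energy above the separated molecules at ωB97M-V/def2-TZVP//B3LYP-D3(BJ)/def2-SVP in the gas phase for the phenyl member, 22.7 kcal/mol, is higher than that for the ethyl member, 21.1 kcal/mol. Over all four, the calculation finds a range of 2.1 kcal/mol between the lowest and the highest value of the barrier in electronic energy above the separated molecules at ωB97M-V/def2-TZVP//B3LYP-D3(BJ)/def2-SVP in the gas phase in the series.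

I have one barrier per member now. I pick one candidate at a time, beginning with the energy of the whole step.

Now the reaction energies. In rising order of the reaction energy in electronic energy between the separate, relaxed molecules of the two sides at ωB97M-V/def2-TZVP//B3LYP-D3(BJ)/def2-SVP in the gas phase: the benzyl member, -27.2 kcal/mol, and the ethyl member, -26.9 kcal/mol, about the same; the isopropyl member, -25.1 kcal/mol, and the phenyl member, -24.5 kcal/mol, about the same. Does the reaction energy go along with the barrier here? Among the four members, in every pair that differs in both, the lower barrier in electronic energy above the separated molecules at ωB97M-V/def2-TZVP//B3LYP-D3(BJ)/def2-SVP in the gas phase goes with the lower reaction energy between the separate, relaxed molecules of the two sides.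

I turn to the saddle point itself. I begin with the bond between the two carbons. In rising order of the length of C3-C4 at the transition state: the phenyl member, 2.04 Å; the isopropyl member, 2.08 Å, and the benzyl member, 2.09 Å, and the ethyl member, 2.09 Å, about the same.

The other forming bond joins two nitrogens, and I take it pair by pair. The optimised structures have N8-N7 measuring 2.33 Å at the transition state of the benzyl member and N8-N7 measuring 2.30 Å at the transition state of the isopropyl member. Beside them stand N8-N7 measuring 2.34 Å at the transition state of the phenyl member and N8-N7 measuring 2.32 Å at the transition state of the ethyl member.

One more quantity, the charge on an atom of the ring. I fix the word before I use it. By bond order is meant the Wiberg bond order in the IAO basis, by charge the IAO charge, at B3LYP-D3(BJ)/def2-SVP.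

I choose N7, the atom of the cyano group that takes the new bond from N8. The computed structures carry N7 with a charge of -0.40 e at the transition state of the benzyl member and N7 with a charge of -0.40 e at the transition state of the isopropyl member. The remaining two carry N7 with a charge of -0.38 e at the transition state of the phenyl member and N7 with a charge of -0.40 e at the transition state of the ethyl member.

My last question is where the saddle point lies along the path. The transition state is early in all four members.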